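A: Here is the step as drawn: `N#Cc1ccc([C:3]2=[CH:9][C@@H:1]([B:8]3OCCO3)[CH:4]=[CH:7]2)cc1>>N#Cc1ccc([C:3]2=[CH:7][C@H:4]([B:8]3OCCO3)[CH:1]=[CH:9]2)cc1`. The forecaster pictured boron walking from C1 to C4 over the ring, with both double bonds shifting by one position.

B: What can we read off the drawing itself?

A: A ring of five carbons. C1 is the saturated one and carries the dioxaborolane ring through B8, and C3 carries the cyanophenyl group. On the left the double bonds are C3-C9 and C4-C7; on the right they are C7-C3 and C1-C9. B8-C1 breaks and B8-C4 forms.

B: What is the step called?

A: As drawn, from left to right, this step is a [1,5]-sigmatropic shift of a boryl group around a cyclopentadiene ring. The two sides of this step are mirror images of one molecule, which a drawing without stereo marks does not show: the step is degenerate.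

B: How did the forecaster reason toward the height of the climb?

A: It reasoned that the empty p orbital on boron would make the shift feasible. The forecaster argued that oxygen lone pairs would feed that orbital and so raise the barrier. The cyanophenyl group on C3 was expected to matter little. The forecaster judged the ring to be the main obstacle, since boron would have to stretch to bridge C1 and C4.

B: What follows from that for the two partial bonds to boron?

A: The forecaster expected each of them to be long.

B: And the look of the transition state?

A: The forecaster reasoned that reactant and product were one compound with boron relocated, so the transition state should be symmetric. Boron would sit over the ring with equal partial bonds to C1 and C4, and the position should be central.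

B: Then to the calculation. How high is the climb?

A: Unless something else is named, an energy here is a free energy (harmonic, 1 atm) at ωB97M-V/def2-TZVP on geometries from B3LYP-D3(BJ)/def2-SVP in the gas phase and a barrier is counted from the reactant at its lowest located minimum. On that footing the calculation gives a 14.2 kcal/mol barrier above the reactant at its lowest located minimum, in free energy (harmonic, 1 atm) at ωB97M-V/def2-TZVP//B3LYP-D3(BJ)/def2-SVP in the gas phase. The blind forecast of 25.0 kcal/mol for the barrier in free energy (harmonic, 1 atm) above the reactant at its lowest located minimum at ωB97M-V/def2-TZVP//B3LYP-D3(BJ)/def2-SVP in the gas phase lies 10.8 kcal/mol over the calculated value.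

B: What kind of saddle point is it?

A: The optimised structure has a single imaginary frequency of 387i cm-1, and the path has a single stage.

B: What moves in that mode?

A: B8-C4 makes up 48% of the stretching of the two forming and breaking bonds in the imaginary mode, and B8-C1 makes up 52% of the stretching of the two forming and breaking bonds in the imaginary mode.

B: Now the lengths, one bond at a time. Start with the bond that breaks.

A: It enters with B8-C1 measuring 1.58 Å at the reactant end of the path. The transition state has B8-C1 measuring 1.78 Å at the transition state. The forecast of 2.05 Å for B8-C1 is 0.27 Å longer than the calculated value.

B: And the bond that forms?

A: The same structure has B8-C4 measuring 1.77 Å. The forecast of 2.05 Å for B8-C4 is 0.28 Å longer than the calculated value. The path ends with B8-C4 measuring 1.58 Å at the product end of the path.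

B: Set the two side by side.

A: B8-C4 at the transition state, 1.77 Å, and B8-C1, 1.78 Å, are about the same.

B: What do the bond orders add?

A: By bond order is meant the Wiberg bond order in the IAO basis, by charge the IAO charge, at B3LYP-D3(BJ)/def2-SVP. Boron is bound by a bond order of 0.51 for B8-C4 at the transition state and a bond order of 0.50 for B8-C1.

B: And the ring around it?

A: On one pair of ring bonds the calculation has a bond order of 1.32 for C1-C9 and a bond order of 1.40 for C7-C3. The other pair shows a bond order of 1.30 for C4-C7 and a bond order of 1.39 for C3-C9.

B: Does charge move on the three atoms involved?

A: Boron holds 0.50 e on B8 at the reactant end of the path, then 0.50 e on B8 at the transition state. The carbon that lets go has -0.26 e on C1 at the reactant end of the path, then -0.20 e on C1 at the transition state. The carbon that receives boron has -0.13 e on C4 at the reactant end of the path, then -0.20 e on C4 at the transition state.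

B: How far have the two boron bonds come?

A: B8-C4 has covered 55% of the way to its product bond order, and B8-C1 has covered 47% of the way to its product bond order. On average the two forming and breaking bonds stand at 51% of their change in bond order.

B: So what is the position of this saddle point?

A: The blind forecast that the transition state would be central holds: this is a central transition state.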